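`FC(F)(F)/[CH:5]=[CH:1]/[CH:2]=[CH2:4].Fc1c(F)c(F)c(C[CH:9]=[O:6])c(F)c1F`

The question is how high the barrier is for the addition of five dienes to one aldehyde, and which other computed quantity changes along with that barrier from member to member.

The aldehyde is `[O:6]=[CH:9]Cc1c(F)c(F)c(F)c(F)c1F`. Its carbonyl carbon C9 carries one hydrogen and a methylene group, and that methylene group links it to a pentafluorophenyl ring. O6 is the carbonyl oxygen, bonded to C9 alone. The dienes differ at one end only. C4 is a methylene end in all five, and the group that varies stands directly on the opposite end, C5. In the trifluoromethyl member the diene is `C=C/C=C/C(F)(F)F`, and the whole reaction is drawn as `FC(F)(F)/[CH:5]=[CH:1]/[CH:2]=[CH2:4].Fc1c(F)c(F)c(C[CH:9]=[O:6])c(F)c1F>>Fc1c(F)c(F)c(C[C@H:9]2[CH2:4][CH:2]=[CH:1][C@@H:5](C(F)(F)F)[O:6]2)c(F)c1F`.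

All five members share these bond changes. C4-C9 forms and C5-O6 forms. The carbonyl oxygen thereby joins the new ring of the product, `Fc1c(F)c(F)c(C[C@H:9]2[CH2:4][CH:2]=[CH:1][C@@H:5](C(F)(F)F)[O:6]2)c(F)c1F`. Within the diene, C4-C2 drops to a single bond, C1-C5 drops to a single bond and C2-C1 rises to a double bond. On the aldehyde side, C9-O6 drops to a single bond. In every member the reacting atoms form a ring of six atoms at the transition state.

What differs is the atom that C5 holds apart from the diene chain. In the hydrogen member, `[CH2:4]=[CH:2][CH:1]=[CH2:5]`, C5 is a second methylene end and the diene is symmetric as drawn. In the chloro member, `[CH2:4]=[CH:2]/[CH:1]=[CH:5]/Cl`, and the bromo member, `[CH2:4]=[CH:2]/[CH:1]=[CH:5]/Br`, a halogen atom is bonded to C5. In the trifluoromethyl member that atom is a carbon carrying three fluorines. In the nitro member, `[CH2:4]=[CH:2]/[CH:1]=[CH:5]/[N+](=O)[O-]`, it is a nitrogen with a formal positive charge, bonded to two oxygens, one of which carries a formal negative charge. By the atom on C5 the members fall into three sets: hydrogen alone, a single halogen, and a centre with further atoms of its own. The aldehyde is the same throughout, and C5 is the carbon that takes up O6 in every case.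

The forecaster reasoned that the diene would donate electrons to the electrophilic carbon C9. It reasoned that positive character would gather at C5. The forecaster concluded that the barrier would depend on how well the group on C5 tolerated that charge. Hydrogen would serve as the reference, with no perturbation at C5. The forecaster thought that the two halogens would pull by induction and give electrons back, with a small net effect. It argued that each halogen would still add a repulsive penalty next to the incoming oxygen, which should place both just above hydrogen. The forecaster argued that bromine would cost less than chlorine because it would be softer and less inductively withdrawing. The forecaster expected a clear rise for the trifluoromethyl group because it would withdraw strongly with nothing given back. The forecaster reasoned that the nitro group would deactivate the diene most severely and would stand highest of all.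

For the energies from here on, unless something else is named, an energy here is an electronic energy at ωB97M-V/def2-TZVP on geometries from B3LYP-D3(BJ)/def2-SVP in the gas phase and a barrier is counted from the separated molecules. Concerning the sequence of the five barriers, the blind forecast that the barriers would rise in the order the hydrogen member, the bromo member, the chloro member, the trifluoromethyl member and the nitro member does not hold: in rising order of the barrier in electronic energy above the separated molecules at ωB97M-V/def2-TZVP//B3LYP-D3(BJ)/def2-SVP in the gas phase: the chloro member, 22.6 kcal/mol, and the bromo member, 22.9 kcal/mol, about the same; the hydrogen member, 24.1 kcal/mol; the trifluoromethyl member, 25.2 kcal/mol, and the nitro member, 25.9 kcal/mol, about the same. The five barriers cover a range of 3.3 kcal/mol between the lowest and the highest value of the barrier in electronic energy above the separated molecules at ωB97M-V/def2-TZVP//B3LYP-D3(BJ)/def2-SVP in the gas phase in the series. The calculation also has a range of 3.2 kcal/mol between the lowest and the highest value of the barrier in electronic energy above the separated molecules at B3LYP-D3(BJ)/def2-SVP in the gas phase in the series.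

The first quantity to set beside the barriers is the reaction energy. In rising order of the reaction energy in electronic energy between the separate, relaxed molecules of the two sides at ωB97M-V/def2-TZVP//B3LYP-D3(BJ)/def2-SVP in the gas phase: the bromo member, -31.8 kcal/mol, and the chloro member, -31.4 kcal/mol, about the same; the nitro member, -30.1 kcal/mol, and the trifluoromethyl member, -29.3 kcal/mol, and the hydrogen member, -29.1 kcal/mol, about the same. Does the reaction energy go along with the barrier here? Among the five members, in every pair that differs in both, the lower barrier in electronic energy above the separated molecules at ωB97M-V/def2-TZVP//B3LYP-D3(BJ)/def2-SVP in the gas phase goes with the lower reaction energy between the separate, relaxed molecules of the two sides; in two further pairs the barrier differs though the reaction energy does not.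

The next quantity is the new carbon-oxygen bond at the transition state. In rising order of the length of C5-O6 at the transition state: the nitro member, 2.02 Å, and the trifluoromethyl member, 2.03 Å, and the hydrogen member, 2.04 Å, about the same; the chloro member, 2.11 Å, and the bromo member, 2.12 Å, about the same. Does the C5-O6 distance at the transition state go along with the barrier? Among the five members, in every pair that differs in both, the lower barrier in electronic energy above the separated molecules at ωB97M-V/def2-TZVP//B3LYP-D3(BJ)/def2-SVP in the gas phase goes with the longer C5-O6 distance at the transition state; in two further pairs the barrier differs though that distance does not.

The bond orders come next. By bond order is meant the Wiberg bond order in the IAO basis, by charge the IAO charge, at B3LYP-D3(BJ)/def2-SVP. On the carbon-oxygen bond, in rising order of the share of its change in bond order that C5-O6 has made at the transition state: the bromo member, 27%, and the chloro member, 27%, about the same; the nitro member, 34%, and the hydrogen member, 35%, and the trifluoromethyl member, 36%, about the same. The other new bond, C4-C9, is given member by member. C4-C9 has covered 48% of the way to its product bond order at the transition state of the hydrogen member, C4-C9 has covered 49% of the way to its product bond order at the transition state of the trifluoromethyl member and C4-C9 has covered 51% of the way to its product bond order at the transition state of the nitro member. For the two halogen members, C4-C9 has covered 52% of the way to its product bond order at the transition state of the chloro member and C4-C9 has covered 53% of the way to its product bond order at the transition state of the bromo member.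

Setting the two new bonds against each other within one member, at the transition state of the chloro member, C4-C9 is further along than C5-O6 and at the transition state of the bromo member, C4-C9 is further along than C5-O6. At the transition state of the nitro member, C5-O6 is less advanced than C4-C9. For the two halogen members, the transition state of the chloro member is early and the transition state of the bromo member is early. For the other three, the transition state of the hydrogen member is central, the transition state of the trifluoromethyl member is central and the transition state of the nitro member is central.

The remaining quantity is the charge on C5, the carbon that bears the group. The calculation has a charge of -0.12 e on C5 at the transition state of the hydrogen member, a charge of -0.08 e on C5 at the transition state of the bromo member and a charge of -0.03 e on C5 at the transition state of the chloro member. The other two members show a charge of -0.05 e on C5 at the transition state of the trifluoromethyl member and a charge of 0.04 e on C5 at the transition state of the nitro member. Does the charge on C5 go along with the barrier? Among the five members, in five of the seven pairs that differ in both, the lower barrier in electronic energy above the separated molecules at ωB97M-V/def2-TZVP//B3LYP-D3(BJ)/def2-SVP in the gas phase goes with the more negative charge on C5 at the transition state, in the other two with the more positive: the two do not go one way together; in one further pair the barrier differs though that charge does not.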